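The alkene `[CH2:6]=[C:8](C)S(C)(=O)=O` carries two groups on C8, a methyl group and a methylsulfonyl group, while C6 is an unsubstituted methylene end. Its partner is the peracid `C[C:10](=[O:3])[O:1][OH:9]`, in which O9 bears H9 and is joined through O1 to the carbonyl carbon C10. In the drawn products O9 has become the third member of a three-membered ring, `C[C@@:8]1(S(C)(=O)=O)[CH2:6][O:9]1`, and the remainder leaves as `C[C:10](=[O:1])[OH:3]`. C6-O9 forms and C8-O9 forms, O9-O1 breaks, and H9 passes from O9 to O3, all in the same step.

The forecaster reasoned that the alkene should act as the nucleophile toward the peracid oxygen. It reasoned that the methyl group would help in that role, but that the methylsulfonyl group would drain density from the double bond and that the single methyl could not make up for this. The barrier was therefore expected to lie above that of an ordinary alkene. For the reaction energy the forecaster argued that a weak oxygen-oxygen bond and a pi bond would be traded for two carbon-oxygen bonds. It expected a strong release of energy, trimmed somewhat by the small ring and by a stabilised alkene.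

A word on convention comes before any energy: the level is ωB97M-V/def2-TZVP//B3LYP-D3(BJ)/def2-SVP in the gas phase and the energies are given in electronic energy, unless something else is named; a barrier is counted from the separated molecules. On that footing the saddle point stands as a 25.3 kcal/mol barrier in electronic energy above the separated molecules at ωB97M-V/def2-TZVP//B3LYP-D3(BJ)/def2-SVP in the gas phase. The blind forecast of 22.0 kcal/mol for the barrier in electronic energy above the separated molecules at ωB97M-V/def2-TZVP//B3LYP-D3(BJ)/def2-SVP in the gas phase lies 3.3 kcal/mol under the calculated value. As to the two sides of the equation, the blind forecast of -51.0 kcal/mol for the reaction energy in electronic energy between the separate, relaxed molecules of the two sides at ωB97M-V/def2-TZVP//B3LYP-D3(BJ)/def2-SVP in the gas phase lies 1.3 kcal/mol under the calculated value and counts as a hit.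

The same saddle point can be quoted in other kinds of energy. Zero-point energy is the vibrational energy that a molecule keeps even in its lowest vibrational state. For this correction, going from electronic energy to electronic energy with zero-point energy at B3LYP-D3(BJ)/def2-SVP in the gas phase moves the barrier, counted from the separated molecules, by 0.6 kcal/mol, which counts as about the same. With the thermal terms of the enthalpy, going from electronic energy to enthalpy at B3LYP-D3(BJ)/def2-SVP in the gas phase moves the barrier, counted from the separated molecules, by 0.6 kcal/mol, which counts as about the same. The free energy is a different matter: going from electronic energy to free energy (harmonic, 1 atm) at B3LYP-D3(BJ)/def2-SVP in the gas phase raises the barrier, counted from the separated molecules, by 10.3 kcal/mol. Once the low modes are treated after Grimme and the standard state is set to one molar, the calculation arrives at a 35.3 kcal/mol barrier in free energy (low modes after Grimme, 1 M) above the separated molecules at ωB97M-V/def2-TZVP//B3LYP-D3(BJ)/def2-SVP in the gas phase.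

There remains the starting point of the count. The two partners form a complex on their way to the saddle point, and from there the climb is a 30.0 kcal/mol barrier in electronic energy above the complex of the two partners at ωB97M-V/def2-TZVP//B3LYP-D3(BJ)/def2-SVP in the gas phase. At the level of the geometries, counted from the complex of the two partners the barrier in electronic energy at B3LYP-D3(BJ)/def2-SVP in the gas phase is 8.0 kcal/mol higher than counted from the separated molecules. Keep basis-set superposition in mind: with a double-zeta basis, partners that sit close use each other's basis functions, so the complex and the saddle point both come out a few kcal/mol too low relative to the separated molecules.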